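Student: Which bonds change when these two molecules join into a ring: `CC[C:3]#[N+:7][CH2-:1].Br[C:2]#[CH:8]>>CC[C:3]1=[N:7][CH2:1][C:2](Br)=[CH:8]1`?

Tutor: Start with the bonds that have to be made. Two new bonds form, C3-C8 and C1-C2, and no bond is drawn as breaking. Now read the labels with care. In the left partner, `CC[C:3]#[N+:7][CH2-:1]`, a chain runs from the methylene end C1 through N7 to C3, and C3 carries the ethyl group. As drawn, C1 bears a formal negative charge, N7 a formal positive charge, and a triple bond joins N7 to C3. In the other partner, `Br[C:2]#[CH:8]`, C2 carries the bromine, C8 carries the hydrogen, and C8-C2 is drawn as a triple bond.

The two ends of the chain are C1 and C3. C1 becomes joined to C2 and C3 to C8, so a ring closes. The drawn product holds a five-membered ring. In that ring, C8-C2 is drawn as a double bond, C2 keeps the bromine, C3 keeps the ethyl group and carries a double bond to N7, and C1 is a methylene group between N7 and C2. N7 and C1 bear no formal charge there.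

The step drawn here, read from left to right, is a 1,3-dipolar cycloaddition of a nitrile ylide to an alkyne.

Before any number, a word on what the numbers mean. What follows is electronic energy at B3LYP-D3(BJ)/def2-SVP in the gas phase, with each barrier counted from the complex of the two partners, wherever nothing else is named. By bond order is meant the Wiberg bond order in the IAO basis, by charge the IAO charge.

Three things are open now: where the transition state lies, how high it stands, and how far the new bonds have come when the path reaches it. The path has a single stage. Now look at the distances between C3 and C8 and between C1 and C2: the point at 2% of the stretch of the path in which the bonds change has an electronic energy at B3LYP-D3(BJ)/def2-SVP in the gas phase of 6.9 kcal/mol above the complex of the two partners, with 2.71 Å for C3-C8 (bond order 0.07), 2.86 Å for C1-C2 (0.06).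

Where does the transition state lie? The transition state lies at 22% of the stretch of the path in which the bonds change. How high is it? The calculation gives a 9.2 kcal/mol barrier in electronic energy above the complex of the two partners at B3LYP-D3(BJ)/def2-SVP in the gas phase. Beside it stands a 10.6 kcal/mol barrier in electronic energy above the complex of the two partners at ωB97M-V/def2-TZVP//B3LYP-D3(BJ)/def2-SVP in the gas phase. How far have the two forming bonds come there? The two forming bonds have made 16% of their change in bond order at the transition state, on average: by that measure (under 40% early, over 60% late) it is early; where it lies on the way, in per cent of the stretch, is another measure.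

Then look at C3-C8 and C1-C2 again: the point at 74% of the stretch of the path in which the bonds change has an electronic energy at B3LYP-D3(BJ)/def2-SVP in the gas phase of 41.0 kcal/mol below the complex of the two partners, with 2.08 Å for C3-C8 (bond order 0.74), 1.64 Å for C1-C2 (0.92).

At 74% of that stretch the path is not yet at its end: the energy there lies 54.7 kcal/mol above the minimum at the product end of the path. The calculation finds a reaction energy of -95.7 kcal/mol in electronic energy between the minima at the two ends of the path at B3LYP-D3(BJ)/def2-SVP in the gas phase.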